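What does exchanging the cyclopropyl group on the alkene for a methoxycarbonyloxy group do to the barrier and to the transition state of this ring closure with a dipole?

Both reactions share the same dipole, `[CH2:6]=[N+:5]([O-:7])c1ccccc1`, and the same bond-making pattern. In the dipole, C6 is the methylene end, O7 is the oxygen end, and N5 is the middle atom, which carries a phenyl ring. The cyclopropyl member is drawn as `c1ccc([N+:5](=[CH2:6])[O-:7])cc1.C1CC1[CH:2]=[CH2:9]>>c1ccc([N:5]2[CH2:6][CH2:9][C@H:2](C3CC3)[O:7]2)cc1`, and the methoxycarbonyloxy member as `c1ccc([N+:5](=[CH2:6])[O-:7])cc1.COC(=O)O[CH:2]=[CH2:9]>>COC(=O)O[C@@H:2]1[O:7][N:5](c2ccccc2)[CH2:6][CH2:9]1`. In each, the alkene offers C9, a methylene end, and C2, the carbon that bears the varied group. C6-C9 forms and O7-C2 forms in the same step, C6-N5 drops to a single bond and C9-C2 drops to a single bond. The product in both reactions holds a ring of five atoms.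

The one change is the group on C2, an atom that gains a bond in this step. In the cyclopropyl member a ring of three carbons is joined to C2 through carbon. In the methoxycarbonyloxy member C2 is joined to the group through oxygen. C9, the other alkene carbon, stands one atom away from the group.

Three questions are open. How high is each barrier? How far has each new bond come at the transition state? Where on the reacting atoms do the two members part?

For the energies, unless something else is named, barriers are counted from the separated molecules and given in electronic energy, in the gas phase, at ωB97M-V/def2-TZVP//B3LYP-D3(BJ)/def2-SVP. On that footing, from the cyclopropyl member to the methoxycarbonyloxy member the barrier in electronic energy above the separated molecules at ωB97M-V/def2-TZVP//B3LYP-D3(BJ)/def2-SVP in the gas phase goes down by 1.9 kcal/mol, from 8.6 kcal/mol to 6.7 kcal/mol.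

Now to each member's transition state. For what comes next, bond orders are Wiberg bond orders in the IAO basis and charges are IAO charges, at B3LYP-D3(BJ)/def2-SVP. The group sits on C2, and the bond closing at that atom is O7-C2. The other new bond is C6-C9, at the methylene end of the alkene. For these two bonds and for the dipole's end atoms, the two members are about the same in the share of its change in bond order that C6-C9 has made, the share of its change in bond order that O7-C2 has made, the charge on C6 and the charge on O7, all at the transition state. As for the position along the path, the transition state is early in both members.

The charges on the two alkene carbons come next, beginning with the atom that bears the group. At C2, the charge on C2 at the transition state of the cyclopropyl member, -0.07 e, is more negative than that at the transition state of the methoxycarbonyloxy member, 0.10 e. At C9, the charge on C9 at the transition state of the methoxycarbonyloxy member, -0.34 e, is more negative than that at the transition state of the cyclopropyl member, -0.31 e.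

Where does each step end? In the calculation, the reaction energy in electronic energy between the separate, relaxed molecules of the two sides at ωB97M-V/def2-TZVP//B3LYP-D3(BJ)/def2-SVP in the gas phase for the methoxycarbonyloxy member, -46.0 kcal/mol, is lower than that for the cyclopropyl member, -40.3 kcal/mol.

One further comparison of the two members concerns the barrier again: the barrier in electronic energy above the separated molecules at B3LYP-D3(BJ)/def2-SVP in the gas phase for the cyclopropyl member, 2.8 kcal/mol, is higher than that for the methoxycarbonyloxy member, 1.1 kcal/mol.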